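Notes to self on `CC(C)O/[CH:5]=[CH:2]/[CH2:6][CH2:8]/[CH:7]=[CH:3]/C>>CC(C)O[C@H:5]([C@@H:3](C)[CH:7]=[CH2:8])[CH:2]=[CH2:6]`. Read the groups off the drawing before anything else. C5 carries the isopropoxy oxygen and is double-bonded to C2. C3 carries a methyl group and is double-bonded to C7. Between the two alkenes sit the methylene carbons C6 and C8, joined by a single bond. C3-C5 forms and C8-C6 breaks. C7-C8 rises to a double bond, and C6-C2 rises to a double bond. C3-C7 drops to a single bond, and C2-C5 drops to a single bond. The oxygen stays on C5 throughout. At the transition state the reacting atoms form a ring of six atoms, a chair.

The forecaster reasoned that the alkoxy group on C5 donates into the developing bond and should bring the barrier below that of an unsubstituted diene. The methyl group on C3 was expected to help in the same direction, only more weakly. The forecaster thought that both substituents could take comfortable positions in the chair. For the reaction energy, the forecaster argued that two internal alkenes become two terminal ones and that the oxygen's conjugation with its alkene would be lost. It reasoned that the step should therefore cost some energy.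

Convention for every energy in these notes: barriers are counted from the reactant at its lowest located minimum; unless something else is named they are given in electronic energy, in the gas phase, at ωB97M-V/def2-TZVP//B3LYP-D3(BJ)/def2-SVP. With that fixed, the chair saddle point comes with a 41.9 kcal/mol barrier in electronic energy above the reactant at its lowest located minimum at ωB97M-V/def2-TZVP//B3LYP-D3(BJ)/def2-SVP in the gas phase. On the height of the climb, the blind forecast of 26.0 kcal/mol for the barrier in electronic energy above the reactant at its lowest located minimum at ωB97M-V/def2-TZVP//B3LYP-D3(BJ)/def2-SVP in the gas phase was 15.9 kcal/mol too low. Product against reactant, the calculation finds a reaction energy in electronic energy between the separate, relaxed molecules of the two sides at ωB97M-V/def2-TZVP//B3LYP-D3(BJ)/def2-SVP in the gas phase that comes to 3.5 kcal/mol. The blind forecast of 3.0 kcal/mol for the reaction energy in electronic energy between the separate, relaxed molecules of the two sides at ωB97M-V/def2-TZVP//B3LYP-D3(BJ)/def2-SVP in the gas phase was 0.5 kcal/mol too low, which counts as a hit.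

Now the same geometries with other functionals: the barrier in electronic energy above the reactant at its lowest located minimum in the gas phase, always with the saddle point and the minima on both sides as optimised at B3LYP-D3(BJ)/def2-SVP, comes to 35.8 kcal/mol at B3LYP-D3(BJ)/def2-SVP, 40.1 kcal/mol at M06-2X/def2-TZVP, 38.3 kcal/mol at PBE0-D3(BJ)/def2-TZVP, 42.9 kcal/mol at ωB97X-D/def2-TZVP and 41.9 kcal/mol at ωB97M-V/def2-TZVP. Shifts against the geometry's own level, one at a time: set against B3LYP-D3(BJ)/def2-SVP, PBE0-D3(BJ)/def2-TZVP//B3LYP-D3(BJ)/def2-SVP raises the barrier, counted from the reactant at its lowest located minimum, by 2.6 kcal/mol, both in electronic energy in the gas phase. Next, set against B3LYP-D3(BJ)/def2-SVP, M06-2X/def2-TZVP//B3LYP-D3(BJ)/def2-SVP raises the barrier, counted from the reactant at its lowest located minimum, by 4.4 kcal/mol, both in electronic energy in the gas phase. And finally, set against B3LYP-D3(BJ)/def2-SVP, ωB97X-D/def2-TZVP//B3LYP-D3(BJ)/def2-SVP raises the barrier, counted from the reactant at its lowest located minimum, by 7.1 kcal/mol, both in electronic energy in the gas phase.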